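`CO[C:7]1=[C:2](C2OCCO2)[C@H:6]2CC[C@@H:4]1[C:8]2=[O:9]`

What stands on the reacting atoms? C7 carries a methoxy group and C2 a dioxolane ring, bound through the ring carbon between its two oxygens, and a double bond joins C7 to C2. Next to C7 stands the bridgehead C4, and next to C2 the bridgehead C6; each bears one hydrogen. The ketone carbon C8 spans C4 and C6 as a one-atom bridge, and its oxygen is O9. Two methylene groups make up the third bridge between the same bridgeheads. The reaction as drawn is `CO[C:7]1=[C:2](C2OCCO2)[C@H:6]2CC[C@@H:4]1[C:8]2=[O:9]>>CO[C:7]1=[CH:4]CC[CH:6]=[C:2]1C1OCCO1.[C-:8]#[O+:9]`.

What leaves? The ketone bridge departs whole: C8 and O9 stand in one product as carbon monoxide, `[C-:8]#[O+:9]`. C6-C8 breaks and C4-C8 breaks. Those two bonds are all that break, and no new bond joins two atoms that were apart. In the ketone C8-O9 is drawn as a double bond; in the departing molecule it is drawn as a triple bond, with a formal negative charge on C8 and a formal positive charge on O9.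

What stays behind? The other product is `CO[C:7]1=[CH:4]CC[CH:6]=[C:2]1C1OCCO1`. It has one six-membered carbon ring, made of C2, C7, C4, the two methylene carbons and C6. In that ring C6-C2 rises to a double bond and C7-C4 rises to a double bond. C2-C7 drops to a single bond, and it now links the two double bonds into a diene running through C4, C7, C2 and C6. The methoxy group stays on C7 and the dioxolane ring on C2. C4 and C6 each keep their one hydrogen; drawn as stereocentres in the ketone, they are stereocentres no longer.

How high is the saddle point between the bridged ketone and these two products?

Energies are electronic, at B3LYP-D3(BJ)/def2-SVP; the barrier is counted from the minimum at the reactant end of the path; each number in a solvent rests on single points at the gas-phase geometries and is set against the gas phase; 0.5 kcal/mol or less counts as about the same. The calculation finds for this loss of the bridge a barrier of 34.9 kcal/mol in the gas phase. In acetonitrile the conductor-like model raises the barrier by 1.8 kcal/mol and SMD raises it by 2.9 kcal/mol. In toluene the conductor-like model raises the barrier by 1.0 kcal/mol and SMD raises it by 2.1 kcal/mol. In the conductor-like model the barrier comes out 0.8 kcal/mol higher in acetonitrile than in toluene.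

Which atoms does the breaking of the bridge touch?

The charges are IAO charges. The labelled atoms are the carbons C2 and C7 of the double bond, the bridgeheads C4 and C6, and the ketone carbon C8 with its oxygen O9, and the bonds that change at them are C6-C8, C4-C8, C6-C2, C7-C4, C2-C7 and C8-O9. Signs aside, the labelled atoms bear 0.37 e less charge at the transition state than at the reactant end of the path. Of every 100 steps computed alike whose labelled atoms bear over 0.10 e less charge, signs aside, at the transition state, acetonitrile in the conductor-like model lowers the barrier in 31, leaves it about the same in 36 and raises it in 33: this step is one of the 33 with the higher barrier; in SMD acetonitrile raises this step's barrier.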